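What are the barrier, the lengths of the two forming bonds at the transition state and the position of that transition state on the path for `c1ccc([N-:2][N+:9]#[CH:6])cc1.FC(F)(F)C[C:8]#[CH:1]>>FC(F)(F)C[c:8]1[n:2](-c2ccccc2)[n:9][cH:6][cH:1]1`?

The forecaster judged the hydrogen-bearing carbon C6 to be the open, nucleophilic end of the dipole. It reasoned that the terminal alkyne carbon C1 should be the electrophilic end, polarised by the side chain with the trifluoromethyl group on C8. That pairing of two open carbon ends was expected to drive the approach, so the carbon-carbon bond should be clearly more developed at the transition state than the nitrogen-carbon bond. The forecaster pictured the phenyl-bearing N2 trailing in its contact with C8. It guessed a shorter carbon-carbon distance than nitrogen-carbon distance at the saddle point. The forecaster reasoned that both molecules should be reactive partners, and it concluded that this should keep the barrier down. The forecaster expected a strongly downhill step to a stabilised ring, and it inferred that the saddle point should lie early with both forming bonds still long.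

The step drawn here, read from left to right, is a 1,3-dipolar cycloaddition of a nitrile imine to an alkyne.

Partner A is `[CH:6]#[N+:9][N-:2]c1ccccc1`, which bears N2, C6 and N9, and partner B is `[CH:1]#[C:8]CC(F)(F)F`, which bears C1 and C8. In partner A the phenyl group stands on N2, which bears a formal negative charge, N9 between N2 and C6 bears a formal positive one, and C6 carries one hydrogen. In partner B, C1 and C8 share the triple bond, C1 carries one hydrogen, and C8 carries the methylene group that holds the trifluoromethyl group. The drawn product has a five-membered ring of N2, N9, C6, C1 and C8. C6-C1 and N2-C8 are the two bonds that form.

The optimised saddle point has a single imaginary frequency of 378i cm-1, and the path has a single stage. Its reacting atoms form a ring of five atoms.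

Turning to the carbon-carbon bond, the finished ring has C6-C1 measuring 1.41 Å at the product end of the path, and the saddle point has C6-C1 measuring 2.28 Å at the transition state. The forecast of 2.20 Å for C6-C1 turned out 0.08 Å too short, which counts as a hit.

The nitrogen-carbon bond comes next, with N2-C8 measuring 1.38 Å at the product end of the path in the finished ring and N2-C8 measuring 2.56 Å at the transition state in the saddle point. The forecast of 2.55 Å for N2-C8 turned out 0.01 Å too short, which counts as a hit.

Now the energy of reaching this structure. Here the level is ωB97M-V/def2-TZVP//B3LYP-D3(BJ)/def2-SVP in the gas phase, energies are told in electronic energy and a barrier is measured from the separated molecules, save where something else is named. For the two partners at the saddle point, the 9.1 kcal/mol of electronic energy to distort partner A, the 5.0 kcal/mol of electronic energy to distort partner B and the electronic interaction energy of -11.1 kcal/mol between them add up to the barrier of 3.0 kcal/mol in electronic energy above the separated molecules at B3LYP-D3(BJ)/def2-SVP in the gas phase. The same question then goes to the other levels. The barrier in electronic energy above the separated molecules in the gas phase, always with the saddle point and the minima on both sides as optimised at B3LYP-D3(BJ)/def2-SVP, comes to 3.0 kcal/mol at B3LYP-D3(BJ)/def2-SVP, 8.1 kcal/mol at M06-2X/def2-TZVP, 6.0 kcal/mol at ωB97X-D/6-311+G(d,p), 7.8 kcal/mol at ωB97X-D/def2-TZVP and 6.6 kcal/mol at ωB97M-V/def2-TZVP. The blind forecast of 10.0 kcal/mol for the barrier in electronic energy above the separated molecules at ωB97M-V/def2-TZVP//B3LYP-D3(BJ)/def2-SVP in the gas phase turned out 3.4 kcal/mol too high.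

The full step comes with a reaction energy that comes to -110.9 kcal/mol between the separate, relaxed molecules of the two sides, in electronic energy at ωB97M-V/def2-TZVP//B3LYP-D3(BJ)/def2-SVP in the gas phase. As for the frontier orbitals of the separate molecules, partner A has the HOMO of partner A at -5.9 eV at B3LYP-D3(BJ)/def2-SVP, and partner B has the LUMO of partner B at 0.5 eV at B3LYP-D3(BJ)/def2-SVP. Partner B has the HOMO of partner B at -7.9 eV at B3LYP-D3(BJ)/def2-SVP, and partner A has the LUMO of partner A at -1.5 eV at B3LYP-D3(BJ)/def2-SVP. The gap from the HOMO of partner A to the LUMO of partner B at B3LYP-D3(BJ)/def2-SVP, 6.4 eV, and the gap from the HOMO of partner B to the LUMO of partner A at B3LYP-D3(BJ)/def2-SVP, 6.4 eV, are about the same.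

For the state of the bonds at the saddle point, the bond orders are of Wiberg's kind, in the IAO basis and the charges are IAO charges, at B3LYP-D3(BJ)/def2-SVP. The two new bonds show a C6-C1 bond order of 0.24 at the transition state and an N2-C8 bond order of 0.15. Beside them stand an N9-N2 bond order of 1.43, a C6-N9 bond order of 2.14 and a C1-C8 bond order of 2.64. Between the partners, partner A has given up 0.03 e of charge at the transition state, and partner B has taken up 0.03 e of charge at the transition state. Bond by bond, C6-C1 stands at 18% of its change in bond order at the transition state, and N2-C8 stands at 12% of its change in bond order. On average the two forming bonds stand at 15% of their change in bond order. The blind forecast that the transition state would be early holds: the saddle point is early.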